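`COC(=O)[C:3]1=[C:2](OC)[CH2:7][O:5][C:6](=O)[CH2:4]1`

Two bonds have to break in this step, C4-C6 and C7-O5. C6 and O5 depart as carbon dioxide, and O5-C6 rises to a double bond. In the same step C4-C3 and C2-C7 rise to double bonds and C3-C2 drops to a single bond; the four carbons C4, C3, C2 and C7 remain as an open chain with two double bonds.

Two reactants are set side by side here. The methoxycarbonyl member starts from `COC(=O)[C:3]1=[C:2](OC)[CH2:7][O:5][C:6](=O)[CH2:4]1`, the trimethylsiloxy member from `CO[C:2]1=[C:3](O[Si](C)(C)C)[CH2:4][C:6](=O)[O:5][CH2:7]1`. Both carry a methoxy group on C2, and they differ in the group on C3 alone. C3 keeps its three neighbours throughout, yet it stands in C4-C3 and C3-C2, both of which change, and it is bonded to C4, the carbon that parts from C6. What does the exchange of this one group do to the barrier? Does it reach the break next to C3, the break beyond C2, or both? How evenly do the bonds change, and where does the step end?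

Start with the height of the barrier. For the energies, what follows is electronic energy at ωB97M-V/def2-TZVP on geometries from B3LYP-D3(BJ)/def2-SVP in the gas phase wherever nothing else is named, with each barrier counted from the reactant at its lowest located minimum. In the calculation, from the trimethylsiloxy member to the methoxycarbonyl member the barrier in electronic energy above the reactant at its lowest located minimum at ωB97M-V/def2-TZVP//B3LYP-D3(BJ)/def2-SVP in the gas phase goes up by 15.8 kcal/mol, from 36.6 kcal/mol to 52.4 kcal/mol. The same two structures carry a second pair of barriers: the barrier in electronic energy above the reactant at its lowest located minimum at B3LYP-D3(BJ)/def2-SVP in the gas phase for the trimethylsiloxy member, 30.8 kcal/mol, is lower than that for the methoxycarbonyl member, 47.3 kcal/mol.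

Now the transition states, one bond at a time. For what comes next, bond orders are Wiberg bond orders in the IAO basis, at B3LYP-D3(BJ)/def2-SVP. C4 is bonded directly to C3. The break to look at then is C4-C6. At this bond, the share of its change in bond order that C4-C6 has made at the transition state of the methoxycarbonyl member, 34%, is larger than that at the transition state of the trimethylsiloxy member, 21%. C7 is joined to C3 through C2. For the carbon-oxygen break, the share of its change in bond order that C7-O5 has made at the transition state of the trimethylsiloxy member, 68%, and that at the transition state of the methoxycarbonyl member, 69%, are about the same.

Each member can also be read on its own, one break against the other. At the transition state of the methoxycarbonyl member, C4-C6 is less advanced than C7-O5, and C7-O5 is further along than C4-C6 at the transition state of the trimethylsiloxy member. Across both breaks, the mean share of their change in bond order that the two breaking bonds have made at the transition state of the methoxycarbonyl member, 52%, is larger than that at the transition state of the trimethylsiloxy member, 45%. How evenly do the bonds change in each case? The synchronicity at the transition state of the methoxycarbonyl member, 0.67, is larger than that at the transition state of the trimethylsiloxy member, 0.48. As for the place of the saddle point on the path, the transition state is central in both members.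

The step ends with the open chain and carbon dioxide as separate molecules. For that end point, the reaction energy in electronic energy between the separate, relaxed molecules of the two sides at ωB97M-V/def2-TZVP//B3LYP-D3(BJ)/def2-SVP in the gas phase for the trimethylsiloxy member, -3.7 kcal/mol, is lower than that for the methoxycarbonyl member, -0.2 kcal/mol.

Does the share of change in C4-C6 go along with the barrier in this pair?

In this pair the lower barrier in electronic energy above the reactant at its lowest located minimum at ωB97M-V/def2-TZVP//B3LYP-D3(BJ)/def2-SVP in the gas phase goes with the smaller share of its change in bond order that C4-C6 has made at the transition state.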